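Student: Here is a step, `O=c1o[cH:8][cH:4][cH:9][cH:6]1.CC(C)(C)[C:2]#[CH:5]>>CC(C)(C)[C:2]1=[CH:5][C@H:6]2C(=O)O[C@@H:8]1[CH:4]=[CH:9]2`: which bonds have to be made and broken, and what separates its two sides?

Tutor: The bonds to make are C6-C5 and C8-C2, and no bond between two atoms is broken outright. As drawn, from left to right, this step is a Diels-Alder reaction of a 2-pyrone with an alkyne. On the left stand two molecules. The first, `O=c1[cH:6][cH:9][cH:4][cH:8]o1`, is a six-membered ring that contains the ester group. Its other four ring atoms are the carbons C8, C4, C9 and C6, each bearing one hydrogen. C8 carries the ring oxygen of the ester group and C6 carries its carbonyl carbon. Written with localised double bonds, the ring has them at C4-C8 and C6-C9. The second molecule, `[CH:5]#[C:2]C(C)(C)C`, is the alkyne: C5 at its end bears a hydrogen, and C2 bears a tert-butyl group. On the right stands one molecule, `CC(C)(C)[C:2]1=[CH:5][C@@H:6]2[CH:9]=[CH:4][C@H:8]1OC2=O`. C6-C9 drops to a single bond, C4-C8 drops to a single bond, and C9-C4 rises to a double bond. C5-C2, the triple bond of the alkyne, is a double bond in the product, with the tert-butyl group on C2. C6 and C8 are the two bridgehead carbons of the product, and each is a stereocentre as drawn. Three two-atom links join them: C5-C2, C9-C4 and the ester group.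

The two reaction energies told here are taken between the separate, relaxed molecules of the two sides, as the product side's energy less the reactant side's; energies, geometries and harmonic frequencies alike come from B3LYP-D3(BJ)/def2-SVP, gas phase; throughout this class two molecules become one; 298.15 K, every species an ideal gas at 1 atm. This step has an electronic reaction energy of -36.6 kcal/mol; in free energy it stands at -18.9 kcal/mol: a correction of +17.7 kcal/mol. +14.6 kcal/mol is the entropy term by itself: two freely moving molecules have become one, which trades translation and rotation for vibration; the remaining +3.1 kcal/mol of the correction comes from zero-point energy and thermal enthalpy. Taking every class together, over 22,021 computed steps in which two molecules become one, none larger than 28 non-hydrogen atoms, the corrections have their median at +18.1 kcal/mol; +16.1 kcal/mol to +19.7 kcal/mol holds four in five; for a step whose class is not counted, that gives: electronic reaction energy plus 18.1 kcal/mol, margin 2.0 kcal/mol. The margin is too narrow for some kinds of joining, though, whose correction is only about 15 kcal/mol. Counting this class alone, 389 steps give a median correction of +18.1 kcal/mol, four in five between +16.6 kcal/mol and +18.9 kcal/mol; this step's own correction lies inside that range. The reaction energy in free energy of a further step of this class is estimated by its electronic reaction energy plus 18.1 kcal/mol, the margin being 1.5 kcal/mol, that range's farthest reach from its median; it is the correction's spread that the margin measures: how accurate the reaction energy is at this level is another matter. Here the rule by the count of molecules yields -18.5 kcal/mol and the calculation -18.9 kcal/mol: a gap of 0.4 kcal/mol, inside that rule's margin of 2.0 kcal/mol. With the class's median instead, -36.6 kcal/mol plus 18.1 kcal/mol makes -18.5 kcal/mol, 0.4 kcal/mol away from the computed -18.9 kcal/mol, inside the class's margin of 1.5 kcal/mol; of the two rules neither lands nearer.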